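A: The first thing the forecaster pictured in `c1(C(F)(F)F)cc(cc(COC[C@@H](N2CCNCC2)c2cccc(C=C)[c:6]2[CH:2]=[CH2:8])c1)C(F)(F)F.C1CCCC[CH:5]1>>FC(c1cc(cc(COC[C@@H](N2CCNCC2)c2[c:6]([CH:2][CH2:8][CH:5]3CCCCC3)c(C=C)ccc2)c1)C(F)(F)F)(F)F` was the radical carbon C5 of the cyclohexyl radical reaching the unsubstituted terminal carbon C8.

A: In kind, the step is an addition of a carbon radical to the unsubstituted end of a vinyl arene.

B: What changes in the drawing?

A: C8-C5 forms, C2-C8 drops to a single bond, and the product carries its radical centre on C2.

B: What did the forecaster make of the energy change?

A: It expected a strongly exothermic step because a carbon-carbon sigma bond would replace a pi bond and the new radical could delocalise into the ring. The forecaster reasoned that the transition state should therefore be early. It expected a long forming bond and little distortion of either partner.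

B: What would set the height of the barrier?

A: The forecaster judged that aryl conjugation should lower the barrier compared with a simple alkene. It reasoned that the two groups flanking the vinyl-bearing ring position would twist that vinyl group out of the ring plane. That twist should cost part of the benzylic stabilisation and should raise the barrier slightly compared with plain styrene.

B: Would anything add to that?

A: The forecaster assumed that the cyclohexyl radical would begin in contact with the large substrate. It expected part of that binding to be lost at the geometry of attack, which would add a little to the apparent barrier. The forecaster reasoned that both penalties should come on top of the intrinsic cost of addition to a styrene.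

B: And the forming bond?

A: It expected C8-C5 to have the length usual for an early transition state of this type, or slightly more.

B: What stands behind the computed values?

A: Both energies and geometries were taken from OrbMol v2, a neural network potential. Gas-phase electronic energy is meant, counted from the complex of both partners.

B: How high does the barrier lie?

A: This addition has a barrier of 6.2 kcal/mol. The blind forecast of 7.5 kcal/mol for the barrier came out 1.3 kcal/mol too high. The barrier counts from a single conformer and arrangement of the partners, and a lower one is not ruled out.

B: And the energy of the whole step?

A: The calculation puts it at a reaction energy of -30.7 kcal/mol, from one end of the path to the other.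

B: What do the bonds of the vinyl unit look like?

A: For the vinyl bond itself there are C2-C8 measuring 1.33 Å at the reactant end, C2-C8 measuring 1.35 Å at the transition state and C2-C8 measuring 1.49 Å at the end of the path. The bond to the ring has a C6-C2 separation of 1.48 Å at the path's start, C6-C2 measuring 1.47 Å at the saddle point and C6-C2 measuring 1.41 Å in the path's last minimum.

B: And the new bond?

A: The optimised structures show C8-C5 measuring 1.54 Å at the product end of the path and C8-C5 measuring 2.34 Å in the transition structure. The forecast of 2.33 Å for C8-C5 ended up 0.01 Å too short. The potential approximates ωB97M-V/def2-TZVPD.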